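On seeing `COc1ccc([C:9]#[N+:6][N-:2]C)cc1.CO[C:3]#[CH:5]>>COc1ccc(-[c:9]2[n:6][n:2](C)[cH:5][c:3]2OC)cc1`, the forecaster thought of the ring that has to close. The step drawn here, read from left to right, is a 1,3-dipolar cycloaddition of a nitrile imine to an alkyne. Partner A is `C[N-:2][N+:6]#[C:9]c1ccc(OC)cc1`, which bears N2, N6 and C9, and partner B is `[CH:5]#[C:3]OC`, which bears C3 and C5.

Reading the drawing: in partner A, C9 carries the para-methoxyphenyl group and is joined to N6, and N6 is joined to N2, which carries the methyl group. N6 is drawn with a positive formal charge and N2 with a negative one. In partner B, C3 carries the methoxy group, C5 is the terminal carbon with its hydrogen, and a triple bond joins the two. Two bonds form, C9-C3 and N2-C5, and no bond is drawn as breaking. The atoms C9, N6, N2, C5 and C3 make up the five-membered ring of the product. In that product the methyl group is still on N2, the methoxy group is still on C3, C5 still has its hydrogen, and both formal charges are gone.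

The forecaster reasoned that closing this ring should be strongly exothermic. It concluded that the transition state should be early, with both forming bonds still long. The forecaster pictured C9-C3 as the shorter contact and N2-C5 as the longer one. It argued that the aryl group on C9 should delocalise the growing charge. For the height of the climb, the forecaster judged that the methoxy group should polarise the alkyne, with C5 electron-rich and C3 the better acceptor of a nucleophile. It reasoned that C3 meeting C9 and N2 meeting C5 would be an electronic mismatch. The forecaster expected that mismatch to raise the barrier slightly. It expected the para-methoxyphenyl group to ease the approach a little as well, by raising the occupied orbital of partner A.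

Now the saddle point itself. The optimised structure has a single imaginary frequency of 309i cm-1, and the path has a single stage.

Start with the carbon-carbon contact. The transition state has C9-C3 at 2.34 Å at the transition state. The forecast of 2.25 Å for C9-C3 proved 0.09 Å too short, which counts as a hit. The other end of the path has C9-C3 at 1.43 Å at the product end of the path.

Turning to the nitrogen-carbon contact, the transition state has N2-C5 at 2.49 Å at the transition state. The forecast of 2.45 Å for N2-C5 proved 0.04 Å too short, which counts as a hit. For comparison, the path closes with N2-C5 at 1.37 Å at the product end of the path.

One convention for everything below on bonds and atoms: charges are IAO charges and bond orders are Wiberg bond orders in the IAO basis, at B3LYP-D3(BJ)/def2-SVP. How far have the two forming bonds come at the saddle point? The structure shows C9-C3 with a bond order of 0.20 at the transition state and N2-C5 with a bond order of 0.17. Two bonds inside the partners belong in the same view, and there the structure has C9-N6 with a bond order of 2.02 and C3-C5 with a bond order of 2.55. Put as progress, C9-C3 has made 16% of its change in bond order, and N2-C5 has made 13% of its change in bond order. On average the two forming bonds stand at 15% of their change in bond order. The pair comes with a synchronicity of 0.88 at the transition state. At the transition state, C9-C3 and N2-C5 are about equally far along. The blind forecast that the transition state would be early holds: the saddle point is early.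

Next, the motion across the saddle point. C9-C3 makes up 60% of the stretching of the two forming bonds in the imaginary mode, and N2-C5 makes up 40% of the stretching of the two forming bonds in the imaginary mode.

What happens to the electrons between the two partners? Partner A has given up 0.09 e of charge at the transition state, and partner B has taken up 0.09 e of charge at the transition state. One atom worth writing down for my own notes is the negative end of partner A: the path starts with N2 with a charge of -0.29 e at the reactant end of the path, and the saddle point has N2 with a charge of -0.20 e at the transition state.

Now the frontier orbitals. Partner A has the HOMO of partner A at -5.7 eV at B3LYP-D3(BJ)/def2-SVP and the LUMO of partner A at -1.1 eV at B3LYP-D3(BJ)/def2-SVP. Partner B has the HOMO of partner B at -6.6 eV at B3LYP-D3(BJ)/def2-SVP and the LUMO of partner B at 1.3 eV at B3LYP-D3(BJ)/def2-SVP. The gap from the HOMO of partner B to the LUMO of partner A at B3LYP-D3(BJ)/def2-SVP, 5.5 eV, is smaller than the gap from the HOMO of partner A to the LUMO of partner B at B3LYP-D3(BJ)/def2-SVP, 7.0 eV.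

That leaves the energies. Unless something else is named, barriers are counted from the complex of the two partners and given in electronic energy, in the gas phase, at ωB97M-V/def2-TZVP//B3LYP-D3(BJ)/def2-SVP. For the step as a whole, the calculation has a -112.2 kcal/mol reaction energy between the minima at the two ends of the path, in electronic energy at ωB97M-V/def2-TZVP//B3LYP-D3(BJ)/def2-SVP in the gas phase. The climb to the saddle point comes out as a barrier of 11.2 kcal/mol above the complex of the two partners, in electronic energy at ωB97M-V/def2-TZVP//B3LYP-D3(BJ)/def2-SVP in the gas phase. The blind forecast of 14.0 kcal/mol for the barrier in electronic energy above the complex of the two partners at ωB97M-V/def2-TZVP//B3LYP-D3(BJ)/def2-SVP in the gas phase proved 2.8 kcal/mol too high.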